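Start with what you can read off the drawing: `[BH3-:1][NH3+:8].FC(F)[C:6](c1ccco1)=[O:5]>>[BH2:1][NH2:8].FC(F)[C@@H:6](c1ccco1)[OH:5]`. What sits on the reacting atoms? On the left, B1 bears H1 and two further hydrogens, and it is bonded to N8. N8 bears H8 and two further hydrogens. Boron carries a formal minus charge there, nitrogen a formal plus charge. Now the other molecule. C6 is a carbonyl carbon, doubly bonded to O5, and it bears no hydrogen. It has two carbon neighbours. One is the carbon of a difluoromethyl group, with two fluorines and one hydrogen on it. The other is a carbon of a furan ring, the ring carbon next to the ring oxygen. Count that ring: five atoms, four carbons and one oxygen. O5 has no neighbour besides C6.

The step drawn here, read from left to right, is a transfer of two hydrogens from an amine borane to a carbonyl group.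

Which hydrogen goes where? Each is named after the atom it starts on. H1 starts on boron and ends on carbon: B1-H1 breaks, and H1-C6 forms. H8 starts on nitrogen and ends on oxygen: H8-N8 breaks, and H8-O5 forms. That makes two bonds that form and two that break, all in the same step. Six named atoms take part in them: B1, H1, C6, O5, H8 and N8.

What becomes of the carbonyl group? C6-O5 drops to a single bond, and O5 now carries the former H8 as a hydroxyl group. On the right, C6 bears the former H1, O5, the difluoromethyl group and the furan ring, four different groups, and the drawing gives this centre a definite configuration. And what is left of the amine borane? B1 and N8, each with two hydrogens, bonded to each other and both drawn without formal charge. B1-N8 is drawn as a single line on both sides. The furan ring and the difluoromethyl group pass through the step as drawn, with none of their own bonds among those that form or break.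

Energies are electronic, at B3LYP-D3(BJ)/def2-SVP in the gas phase, counted from the complex of the two partners; how far a bond has come means the share made of its change in Wiberg bond order between the path's two ends. 9.2 kcal/mol up to the saddle point, -18.2 kcal/mol from end to end of the path. The saddle point in numbers: H8-O5 1.39 Å (bond order 0.27), H1-C6 1.41 Å (bond order 0.40), H8-N8 1.14 Å (bond order 0.62) and B1-H1 1.37 Å (bond order 0.51). At the saddle point the four forming and breaking bonds have come 37% of their way on the mean; its class, 235 steps computed alike, has a median of 38%, with eight of ten from 34% to 40%: this step lies inside that span. Halved at the median of their reaction energies, -17.5 kcal/mol, these steps show a median of 36% at the saddle points of the more downhill half and of 39% in the other half: in this class the bonds have come less far at the saddle points of the more downhill steps; this step is of the more downhill half. From class to class: of the 167 classes computed alike, the third whose median reaction energies are the most downhill (-107.9 kcal/mol to -35.0 kcal/mol) has its classes' saddle points at a median of 26%, the middle third 39%, the third at the uphill end (-7.8 kcal/mol to +38.4 kcal/mol) 51%; this step's class, at -17.5 kcal/mol, is of the middle third; for related steps textbooks know this direction, the more downhill the earlier the saddle point, as the Hammond postulate. Within 4 points of the median of this step's class: there lie eight of ten or more of its steps, and so much a next step of the class has to allow for; less far the more downhill that next step is.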